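`COCc1cc[c:9]([N+:6]#[C-:4])cc1`

The reacting atoms hang off a benzene ring, where ring carbon C9 carries N6 and N6 carries the end carbon C4, in `COCc1cc[c:9]([N+:6]#[C-:4])cc1>>COCc1cc[c:9]([C:4]#[N:6])cc1`. As drawn, from left to right, this step is a rearrangement of an isocyanide to a nitrile.

The reactant, `[C-:4]#[N+:6][c:9]1ccc(COC)cc1`, is a six-carbon ring with two groups para to each other: the isocyanide group at C9 and, on the opposite ring carbon, a methoxymethyl group, in which a methylene joined to the ring leads through an oxygen to a methyl. C9 bears no hydrogen, and its two ring neighbours each bear one. In the isocyanide group, N6 has a formal plus charge and C4 a formal minus charge. C4 has N6 as its one neighbour, joined by a triple bond. The product, `COCc1cc[c:9]([C:4]#[N:6])cc1`, is a para-substituted ring with a cyano group at C9. Here C4 stands between C9 and N6, N6 is the end atom, triply bonded to C4, and neither atom carries a formal charge. On the product side C9-C4 is a new bond, and C9-N6 is lost.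

The geometries come from B3LYP-D3(BJ)/def2-SVP and stay the same at both levels; each reaction energy is taken between the reactant and the product, each at its lowest located minimum; the energies are electronic, in the gas phase. The reaction energy of this step is -19.4 kcal/mol at B3LYP-D3(BJ)/def2-SVP, -21.0 kcal/mol at B3LYP-D3(BJ)/def2-TZVP: a shift of -1.6 kcal/mol. In this class, with 192 steps counted, shifts run from -1.7 kcal/mol to -1.3 kcal/mol in eight cases of ten, with a median of -1.6 kcal/mol; among those counted, this step lies inside that span. As to a further step of the class, its reaction energy at B3LYP-D3(BJ)/def2-SVP less 1.6 kcal/mol stands for the one at B3LYP-D3(BJ)/def2-TZVP, allowing 0.3 kcal/mol, as far as that span reaches from the median; the margin is on the shift between the two levels alone, not on how accurate either level is. Worked on this step, -19.4 kcal/mol less 1.6 kcal/mol makes -21.0 kcal/mol: the value at B3LYP-D3(BJ)/def2-TZVP, to the tenth.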